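Begin with the groups at the reacting atoms, which you can read straight off the drawing: `COC(=O)[C:9]1=[C:1](c2ccccc2F)[CH2:2][S:6](=O)(=O)[CH2:4]1>>COC(=O)[C:9]([C:1](c1ccccc1F)=[CH2:2])=[CH2:4].O=[S:6]=O`. As drawn, from left to right, this step is a cheletropic loss of sulfur dioxide from a 3-sulfolene to a diene. What sits on S6? Two oxygen atoms, each drawn with a double bond, and the ring carbons C2 and C4, each a methylene carbon with two hydrogens. And what stands next to those two carbons? C2 is joined to C1, which bears a fluorophenyl group with the fluorine on the ring carbon beside the point of attachment. C4 is joined to C9, which bears a methyl ester group through its carbonyl carbon. C1 and C9 are joined to each other by the carbon-carbon double bond of the reactant. You are looking at one ring of five atoms, one sulfur and four carbons. What do you find on the right of the arrow? Two separate molecules. One is `O=[S:6]=O`, sulfur dioxide, made up of S6 and its two oxygens, with no carbon left on the sulfur. The other is `[CH2:4]=[C:9]([C:1](=[CH2:2])c1ccccc1F)C(=O)OC`, an open chain running C2, C1, C9, C4, with a methylene end at C2 and at C4. Which bonds are gone? C2-S6 breaks, and C4-S6 breaks. Which bonds are new? Between atoms that stood apart in the reactant, none is new. C2-C1 rises to a double bond, and C9-C4 rises to a double bond. C1-C9 drops to a single bond. Both levels are run on one set of geometries, from B3LYP-D3(BJ)/def2-SVP; the comparison is of electronic energies in the gas phase; each reaction energy is taken between the separate, relaxed molecules of the two sides. This step's reaction energy is 10.3 kcal/mol at B3LYP-D3(BJ)/def2-SVP and 18.7 kcal/mol at ωB97M-V/def2-TZVP: the reaction energy shifts by +8.4 kcal/mol. For this class (493 counted steps), shifts run from +7.6 kcal/mol to +10.1 kcal/mol in eight cases of ten, with a median of +8.8 kcal/mol; this step, one of those counted, lies inside that span. As to a further step of the class, the estimate of the reaction energy at ωB97M-V/def2-TZVP is the value at B3LYP-D3(BJ)/def2-SVP plus 8.8 kcal/mol, usually to within 1.3 kcal/mol, that span's farthest reach from its median; the margin tells how well the one level can stand in for the other in this class, not how accurate either is. On this step: 10.3 kcal/mol plus 8.8 kcal/mol gives 19.1 kcal/mol, where ωB97M-V/def2-TZVP gives 18.7 kcal/mol, a gap of 0.4 kcal/mol, inside the margin.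

How often such an estimate holds was counted on some computed cases of the class; for further cases it may hold less often.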